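The starting molecule is a six-membered ring holding two nitrogens and a ring carbonyl group, with an amino group on one ring nitrogen. The product is a four-membered ring that keeps the amino group and carries a ketene side chain. `Nn1c[n:5][c:2](=[O:4])[cH:8][cH:9]1>>NN1C=[N:5][CH:9]1[CH:8]=[C:2]=[O:4]` As drawn, C9-N5 forms and C2-N5 breaks.

Bond by bond, the Wiberg order (IAO basis, at B3LYP-D3(BJ)/def2-SVP) at the reactant end of the path, then at the transition state, then at the product end: C9-N5 0.03, 0.54, 0.98; C2-N5 1.07, 0.78, 0.02; C9-C8 1.72, 1.40, 1.01; C2-C8 1.07, 1.23, 1.66; C2-O4 1.73, 1.80, 2.08.

N5 is the ring nitrogen bonded to the carbonyl carbon C2, and C9 is the ring carbon next to the amino-bearing nitrogen. For these two bonds the calculation finds that at the transition state C9-N5, which forms, has gone through 54% of its change in bond order, the most among the bonds that form or break, and C2-N5, which breaks, through 28%, the least. The transition state has a single imaginary frequency of 703i cm-1; of the stretching of the two forming and breaking bonds in that mode C9-N5 makes up the largest share, 88%.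

In e, and once more in the order reactant end of the path, transition state, product end, the labelled atoms bear these IAO charges, at B3LYP-D3(BJ)/def2-SVP: C9 -0.05, 0.05, 0.10; C8 -0.23, -0.34, -0.39; C2 0.40, 0.42, 0.45; N5 -0.33, -0.36, -0.38; O4 -0.44, -0.39, -0.25.

C8 is the ring carbon that stands between C9 and the carbonyl carbon C2, and in the product it is the inner carbon of the ketene side chain, attached to the four-membered ring. In the computed charges, the largest shift toward negative charge among the labelled atoms on the way to the transition state is C8's: 0.11 e. Of the whole shift in charge on the labelled atoms about half lies before the transition state. Two of the changing bonds end at C8, one to each of its carbon neighbours. The Wiberg orders of an atom's own changing bonds, summed at the reactant end of the path, then at the transition state, then at the product end: C8 (C9-C8 and C2-C8): 2.79, 2.63, 2.67, with a value at the transition state that is neither its lowest nor its highest by as much as 0.10.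

For the step that turns the ring carbonyl group at C2 into a ketene, the calculation gives a barrier of 95.8 kcal/mol in electronic energy above the minimum at the reactant end of the path at ωB97M-V/def2-TZVP//B3LYP-D3(BJ)/def2-SVP in the gas phase.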